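The opening thought on seeing `O=[c:4]1[o:8][c:7](C2OCCO2)[n:1][s:2]1>>O=[C:4]=[O:8].C1COC([C:7]#[N+:1][S-:2])O1`: a five-membered ring splits into two fragments. As drawn, from left to right, this step is a loss of carbon dioxide from a 1,3,4-oxathiazol-2-one to a nitrile sulfide.

Before any energy, I read the drawing. Going round the ring, the atoms are S2, C4, O8, C7 and N1, and N1 closes back onto S2. C4 carries the exocyclic carbonyl oxygen. C7 carries the dioxolanyl group, which has a ring of its own, and that ring is the same on both sides of the arrow. Two bonds break, C7-O8 and S2-C4, and no bond forms between separate atoms. C4-O8 rises to a double bond, which leaves C4 and its two oxygens as carbon dioxide. C7-N1 ends as a triple bond in the drawing. The other fragment is drawn with a positive charge on N1 and a negative charge on S2.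

Now the forecast, from the structures alone. The forecaster reasoned that the ring would have some cyclic delocalisation to give up, which should make the climb costly. Carbon dioxide should be a very stable product, and the nitrile sulfide should be a reasonable one. The dioxolanyl group on C7 was thought to neither help nor hinder much. The forecaster concluded with one figure for the barrier.

On the two lengths, the forecaster argued that the cleavages should be uneven. One would expect a feeble bond in S2-C4, with a carbonyl carbon already partway to its product double bond. That bond should be well stretched at the transition state. One would expect a strong bond in C7-O8, and it should be only moderately extended there. The forecaster assumed one definite length for each. The forecaster judged that the transition state would be central, since one bond would be far along, the other only moderately so, and the reaction should be close to thermoneutral.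

Now the calculation, starting at the saddle point itself. The optimised structure has a single imaginary frequency of 434i cm-1.

How far apart have the ring atoms moved by then? For the carbon-oxygen bond, the structures show C7-O8 measuring 1.36 Å at the reactant end of the path and C7-O8 measuring 2.01 Å at the transition state. The forecast of 1.85 Å for C7-O8 is 0.16 Å shorter than the calculated value. On the sulfur side, the path starts with S2-C4 measuring 1.79 Å at the reactant end of the path and reaches S2-C4 measuring 2.28 Å at the transition state. For that sulfur-carbon bond, the forecast of 2.35 Å for S2-C4 is 0.07 Å longer than the calculated value and counts as a hit.

Lengths alone do not give me the electronic picture, so bond orders are next. The charges are IAO charges and the bond orders are of Wiberg's kind, in the IAO basis, at B3LYP-D3(BJ)/def2-SVP. The bond order of C7-O8 at the transition state, 0.28, is smaller than that of S2-C4, 0.47. Beside these two stand a bond order of 2.29 for C7-N1 at the transition state and a bond order of 1.57 for C4-O8.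

Now the progress of each breaking bond. C7-O8 has covered 74% of the way to its product bond order, and S2-C4 has covered 55% of the way to its product bond order. The two breaking bonds have made 64% of their change in bond order on average. C7-O8 is further along than S2-C4 at the transition state. The forecaster's guess that S2-C4 would lead does not hold. As for the look of the transition state, the blind forecast that the transition state would be central does not hold: the transition state is late. Along the path the bonds change in one stage.

Motion in the imaginary mode comes next. Of the stretching of the two breaking bonds in the imaginary mode, C7-O8 makes up 58%.

I note the charges in pairs, so that each atom can be read at both points. The path has S2 with a charge of 0.34 e at the reactant end of the path, then S2 with a charge of 0.06 e at the transition state. The carbon that leaves in carbon dioxide has C4 with a charge of 0.37 e at the reactant end of the path, then C4 with a charge of 0.53 e at the transition state. The ring oxygen beside it has O8 with a charge of -0.29 e at the reactant end of the path, then O8 with a charge of -0.41 e at the transition state.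

Energies close these notes. Unless something else is named, an energy here is an electronic energy at ωB97M-V/def2-TZVP on geometries from B3LYP-D3(BJ)/def2-SVP in the gas phase, and a barrier is counted from the reactant at its lowest located minimum. The step as drawn has a reaction energy in electronic energy between the separate, relaxed molecules of the two sides at ωB97M-V/def2-TZVP//B3LYP-D3(BJ)/def2-SVP in the gas phase that comes to 23.9 kcal/mol. At this level, the step is more uphill than the nearly thermoneutral reaction that the forecaster expected.

What does a continuum medium do to the climb? Going from the gas phase to the SMD (solvation model based on density) continuum model of acetonitrile at B3LYP-D3(BJ)/def2-SVP, in electronic energy, lowers the barrier, counted from the reactant at its lowest located minimum, by 2.2 kcal/mol. Next, the other medium: going from the gas phase to the SMD (solvation model based on density) continuum model of toluene at B3LYP-D3(BJ)/def2-SVP, in electronic energy, lowers the barrier, counted from the reactant at its lowest located minimum, by 1.3 kcal/mol.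

How high is the climb across the methods? Keeping the structures of the saddle point and of the minima on both sides as B3LYP-D3(BJ)/def2-SVP gave them, the barrier in electronic energy above the reactant at its lowest located minimum in the gas phase is 37.1 kcal/mol at B3LYP-D3(BJ)/def2-SVP, 44.5 kcal/mol at M06-2X/6-31G(d), 43.7 kcal/mol at M06-2X/def2-TZVP, 41.5 kcal/mol at ωB97X-D/6-311+G(d,p) and 44.4 kcal/mol at ωB97M-V/def2-TZVP. The blind forecast of 32.0 kcal/mol for the barrier in electronic energy above the reactant at its lowest located minimum at ωB97M-V/def2-TZVP//B3LYP-D3(BJ)/def2-SVP in the gas phase lies 12.4 kcal/mol under the calculated value.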